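I start from the drawing: `C[N-:2][N+:3]#[C:4]C(F)(F)F.CC(C)([N+](=O)[O-])[CH:8]=[O:7]>>CC(C)([N+](=O)[O-])[C@H:8]1[N:2](C)[N:3]=[C:4](C(F)(F)F)[O:7]1`. Partner A is `C[N-:2][N+:3]#[C:4]C(F)(F)F`, which bears N2, N3 and C4, and partner B is `CC(C)([CH:8]=[O:7])[N+](=O)[O-]`, which bears O7 and C8. I read the groups. C4 carries a trifluoromethyl group. N2 carries a methyl group and the formal negative charge, and N3 holds the formal positive charge. C8 carries one hydrogen and is bonded to a carbon with two methyl groups and a nitro group. O7 is the carbonyl oxygen on C8.

As drawn, from left to right, this step is a 1,3-dipolar cycloaddition of a nitrile imine to a carbonyl group.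

Now the bonds. Two bonds form: C4-O7 and N2-C8. C4-N3 goes from a triple bond to a double bond. O7-C8 drops to a single bond. The product holds a ring of five atoms.

That leaves me with open questions. How long are the new bonds at the saddle point? How far has each come? Which partner gives electrons? What does the bending cost? How high is the barrier?

I take the lengths now. The transition state has lengths of 2.07 Å for C4-O7 and 2.13 Å for N2-C8 at the transition state. For scale, I set beside them a C4-O7 distance of 1.36 Å at the product end of the path and an N2-C8 distance of 1.47 Å.

Next, progress. By bond order is meant the Wiberg bond order in the IAO basis, by charge the IAO charge, at B3LYP-D3(BJ)/def2-SVP. C4-O7 stands at 24% of its change in bond order at the transition state, and N2-C8 stands at 31% of its change in bond order. The two forming bonds have made 27% of their change in bond order on average. This is an early transition state. And the triple bond and the carbonyl bond? The optimised structure has C4-N3 with a bond order of 1.99 at the transition state and O7-C8 with a bond order of 1.60. How does the path run? Along the path the bonds change in one stage.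

I turn to the electrons. Partner A has given up 0.14 e of charge at the transition state, and partner B has taken up 0.14 e of charge at the transition state. The orbitals bear on the same question: the gap from the HOMO of partner B to the LUMO of partner A at B3LYP-D3(BJ)/def2-SVP, 6.3 eV, is larger than the gap from the HOMO of partner A to the LUMO of partner B at B3LYP-D3(BJ)/def2-SVP, 4.8 eV.

Now the energies. Energies are given in electronic energy at PBE0-D3(BJ)/def2-SVP//B3LYP-D3(BJ)/def2-SVP in the gas phase, unless something else is named, and a barrier is counted from the complex of the two partners. I ask what it costs to bend each partner into shape. In the calculation, the electronic distortion energy of partner B at B3LYP-D3(BJ)/def2-SVP in the gas phase, 5.5 kcal/mol, is smaller than that of partner A, 16.4 kcal/mol. Against that cost stands an electronic interaction energy of -25.0 kcal/mol between the two distorted partners at the transition state at B3LYP-D3(BJ)/def2-SVP in the gas phase.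

How high is the step? The calculation gives a barrier of 7.4 kcal/mol in electronic energy above the complex of the two partners at PBE0-D3(BJ)/def2-SVP//B3LYP-D3(BJ)/def2-SVP in the gas phase. Where does it end? I close with a reaction energy of -54.2 kcal/mol in electronic energy between the minima at the two ends of the path at PBE0-D3(BJ)/def2-SVP//B3LYP-D3(BJ)/def2-SVP in the gas phase.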